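The forecaster had the structures, the bonds that change, the level, the medium and the question. It saw no calculated number. I begin where it began, at the drawing. The step as drawn is `[CH:4]#[N+:6][CH2-:9].COC(=O)O[CH:1]=[C:2](C)C>>COC(=O)O[C@@H:1]1[CH:4]=[N:6][CH2:9][C:2]1(C)C`. As drawn, from left to right, this step is a 1,3-dipolar cycloaddition of a nitrile ylide to an alkene. Partner A is `[CH:4]#[N+:6][CH2-:9]`, which bears C4, N6 and C9, and partner B is `COC(=O)O[CH:1]=[C:2](C)C`, which bears C1 and C2.

I read off the atoms. C1 carries the carbonate oxygen. C2 carries two methyl groups. C4 and C9 are the two ends of partner A, with N6 between them. Two bonds form, C4-C1 and C9-C2. C1-C2 drops to a single bond. The product holds a five-membered ring with a carbon-nitrogen double bond in it.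

Now the reasoning from the structures alone. The forecaster judged both partners electron-rich. It reasoned that neither would be a good acceptor. It expected a poor orbital match and a real barrier. The forecaster reasoned that the oxygen on C1 would make that carbon the more electrophilic end. It expected C4-C1 to be the more advanced bond at the transition state. The forecaster thought the two methyl groups would stand in the way of C9 at C2. It expected C9-C2 to trail and to stay clearly longer. The forecaster reasoned that the ylide would be very reactive. It expected a strongly exothermic step. Both forming bonds should still be long at the transition state, which should come early on the path.

Now I go to the calculation. What follows is electronic energy at ωB97X-D/def2-TZVP on geometries from B3LYP-D3(BJ)/def2-SVP in the gas phase, with each barrier counted from the separated molecules, wherever nothing else is named.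

How high is the climb? One set of structures, the saddle point and the minima on both sides as optimised at B3LYP-D3(BJ)/def2-SVP, gives a barrier in electronic energy above the separated molecules in the gas phase of 8.7 kcal/mol at B3LYP-D3(BJ)/def2-SVP, 8.6 kcal/mol at M06-2X/6-31G(d), 9.6 kcal/mol at PBE0-D3(BJ)/def2-TZVP, 11.2 kcal/mol at ωB97X-D/def2-SVP and 13.4 kcal/mol at ωB97X-D/def2-TZVP. The blind forecast of 13.0 kcal/mol for the barrier in electronic energy above the separated molecules at ωB97X-D/def2-TZVP//B3LYP-D3(BJ)/def2-SVP in the gas phase lies 0.4 kcal/mol under the calculated value and counts as a hit.

Next, the whole step from one side to the other. The step carries a reaction energy of -71.3 kcal/mol at ωB97X-D/def2-TZVP//B3LYP-D3(BJ)/def2-SVP in the gas phase, in electronic energy, between the separate, relaxed molecules of the two sides.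

Where does the climb go? I split the saddle point into its two partners. The 13.4 kcal/mol of electronic energy to distort partner A, the 8.1 kcal/mol of electronic energy to distort partner B and the electronic interaction energy of -12.8 kcal/mol between them add up to the barrier of 8.7 kcal/mol in electronic energy above the separated molecules at B3LYP-D3(BJ)/def2-SVP in the gas phase. The electronic distortion energy of partner B at B3LYP-D3(BJ)/def2-SVP in the gas phase, 8.1 kcal/mol, is smaller than that of partner A, 13.4 kcal/mol.

Now the geometry of that saddle point. I check what kind of point it is. The structure has a single imaginary frequency of 452i cm-1.

I measure the bond from C4 to C1. The optimised structure has a C4-C1 distance of 2.38 Å at the transition state. The forecast of 2.20 Å for C4-C1 is 0.18 Å shorter than the calculated value.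

Then the other forming bond. The same structure has a C9-C2 distance of 2.44 Å. The forecast of 2.70 Å for C9-C2 is 0.26 Å longer than the calculated value. The two forming bonds are closer to each other in length than the forecaster expected.

I want a scale for those distances. The path ends with a C4-C1 distance of 1.52 Å at the product end of the path and a C9-C2 distance of 1.56 Å.

How far have the bonds come? I need one definition for that. By bond order is meant the Wiberg bond order in the IAO basis, by charge the IAO charge, at B3LYP-D3(BJ)/def2-SVP. At the saddle point I read C4-C1 with a bond order of 0.26 at the transition state and C9-C2 with a bond order of 0.25. The bonds present from the outset show C1-C2 with a bond order of 1.57 and N6-C9 with a bond order of 1.44. On average the two forming bonds stand at 26% of their change in bond order. The blind forecast that the transition state would be early holds: the saddle point is early.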